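For the step `C[CH2:2][C:7]1([Se@:3](C)=[O:1])CCCCC1>>C[CH:2]=[C:7]1CCCCC1.C[Se:3][OH:1]`, which bonds have to change, and how high is its barrier? H2-O1 has to be made, while H2-C2 and C7-Se3 have to be broken. The step drawn here, read from left to right, is a selenoxide syn elimination. The reactant is a saturated six-membered carbon ring in which one ring carbon, C7, is quaternary: besides its two ring neighbours it bears the selenium atom Se3 and an ethyl group. Se3 carries C7, a methyl group and the oxygen O1, to which it is joined by a double bond, and its configuration is defined as drawn. C2 is the methylene carbon of the ethyl group; it stands directly on C7 and carries H2, another hydrogen and the terminal methyl group. The products are two molecules. In `C[CH:2]=[C:7]1CCCCC1`, C2-C7 rises to a double bond, and C2 now bears one hydrogen and the methyl group. In `C[Se:3][OH:1]`, Se3-O1 drops to a single bond, Se3 bears the methyl group and O1, and O1 bears the former H2 as a hydroxyl group. Gas phase, electronic energies, barriers from the reactant at its lowest located minimum; the geometries come from B3LYP-D3(BJ)/def2-SVP. At B3LYP-D3(BJ)/def2-SVP this step's barrier is 17.1 kcal/mol, at ωB97M-V/def2-TZVP 25.0 kcal/mol: a move by +7.9 kcal/mol. In its class, 151 steps computed alike, the same change comes to +7.8 kcal/mol in the median and to between +6.2 kcal/mol and +9.4 kcal/mol in eight of ten: this step lies inside that span. What carries over to a next step computed alike is the barrier at B3LYP-D3(BJ)/def2-SVP plus the class's median, with an allowance of 1.6 kcal/mol, as an estimate of the barrier at ωB97M-V/def2-TZVP: eight of ten or more of the counted steps lay inside. This step's own barriers, 17.1 kcal/mol at B3LYP-D3(BJ)/def2-SVP and 25.0 kcal/mol at ωB97M-V/def2-TZVP, differ by 7.9 kcal/mol; after the median is added the sum, 24.9 kcal/mol, stands 0.1 kcal/mol away, within the allowance. The 151 steps counted include this step.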